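At the reactant end of the path stand two molecules, `[CH:5]#[N+:8][O-:7]` and `FC(F)(F)[C:3](C(F)(F)F)=[O:6]`, and the change drawn is `[CH:5]#[N+:8][O-:7].FC(F)(F)[C:3](C(F)(F)F)=[O:6]>>FC(F)(F)[C:3]1(C(F)(F)F)[O:7][N:8]=[CH:5][O:6]1`. The step drawn here, read from left to right, is a 1,3-dipolar cycloaddition of a nitrile oxide to a carbonyl group.

The nitrile oxide is a short chain of three heavy atoms. C5 carries the one hydrogen and is triply bonded to N8, and N8 is bonded to O7. N8 bears the formal plus charge, and O7 bears the formal minus charge. In the carbonyl compound, C3 carries two trifluoromethyl groups and is doubly bonded to O6.

Two bonds form in the step as drawn, C5-O6 and O7-C3. Each end of the nitrile oxide takes one atom of the carbonyl group: carbon C5 bonds to oxygen O6, and oxygen O7 bonds to carbon C3. The product is a ring of five atoms, which runs C3, O7, N8, C5, O6 and back to C3. In that ring O6-C3 drops to a single bond, and C5-N8 is drawn double where the nitrile oxide has it triple. The hydrogen stays on C5, and both trifluoromethyl groups stay on C3, which now has four single bonds. Nothing in the drawing says how high the climb to that ring is, or where on the path its transition state stands.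

Throughout, energies are given in electronic energy at B3LYP-D3(BJ)/def2-SVP in the gas phase, unless something else is named, and a barrier is counted from the complex of the two partners. Here the bond orders are of Wiberg's kind, in the IAO basis.

The atoms to watch are C5 with O6, and O7 with C3: the two pairs that have to end up bonded. 3% into the stretch of the path in which the bonds change, the electronic energy at B3LYP-D3(BJ)/def2-SVP in the gas phase stands at 5.4 kcal/mol above the complex of the two partners; C5-O6 is 2.48 Å long (bond order 0.05), O7-C3 is 2.31 Å long (0.11).

Where does the transition state lie on this path? The transition state lies at 43% of the stretch of the path in which the bonds change. Judged by how far the bond changes have come, the transition state is early.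

How high does the energy stand there? The calculation finds a 13.5 kcal/mol barrier in electronic energy above the complex of the two partners at B3LYP-D3(BJ)/def2-SVP in the gas phase. Beside that figure stands a 13.5 kcal/mol barrier in electronic energy above the complex of the two partners at ωB97M-V/def2-TZVP//B3LYP-D3(BJ)/def2-SVP in the gas phase.

Back to C5-O6 and O7-C3, the two bonds that close the ring. 99% into the stretch of the path in which the bonds change, the electronic energy at B3LYP-D3(BJ)/def2-SVP in the gas phase stands at 24.3 kcal/mol below the complex of the two partners; C5-O6 is 1.39 Å long (bond order 1.00), O7-C3 is 1.51 Å long (0.89). At 99% of that stretch the path is not yet at its end: the energy there lies 5.6 kcal/mol above the minimum at the product end of the path. The calculation gives a reaction energy of -29.9 kcal/mol in electronic energy between the minima at the two ends of the path at B3LYP-D3(BJ)/def2-SVP in the gas phase. With the geometries unchanged, a better level, ωB97M-V/def2-TZVP, gives this step a reaction energy of -38.3 kcal/mol.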